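`C[C:9]1(O)N[C:1]1=O.O=[C:8]=[NH:7]`

Two bonds have to be made, C9-C8 and N7-C1, and one bond, C9-C1, breaks. The partners are `C[C:9]1(O)N[C:1]1=O` and `O=[C:8]=[NH:7]`, and what they give is `C[C:9]1(O)N[C:1](=O)[NH:7][C:8]1=O`.

What do the drawn structures say about the rings? The ring partner is a ring of three atoms: C9, which bears a methyl and a hydroxyl group, the carbonyl carbon C1, and a nitrogen between them. The other partner brings N7 and C8, joined to each other, with an oxygen on C8. In the product these two atoms stand between C1 and C9, so the ring as drawn has five atoms.

What does the passage look like at its top? At the saddle point the reacting atoms C9, C1, N7 and C8 form a ring of four atoms. The geometry of this point, and those of the minima on both sides, were optimised at B3LYP-D3(BJ)/def2-SVP in the gas phase.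

How high is the barrier there? A word on conventions comes in front of the answer: energies are given in electronic energy at B3LYP-D3(BJ)/def2-SVP in the gas phase, unless something else is named, and a barrier is counted from the separated molecules. For this insertion the calculation finds a barrier of 43.4 kcal/mol in electronic energy above the separated molecules at B3LYP-D3(BJ)/def2-SVP in the gas phase.

What belongs to the dispersion term in that number? Single points with the term left out yield a barrier of 48.6 kcal/mol in electronic energy above the separated molecules at B3LYP/def2-SVP//B3LYP-D3(BJ)/def2-SVP in the gas phase. Stated as a shift, at B3LYP-D3(BJ)/def2-SVP, in electronic energy, the D3(BJ) dispersion term lowers the barrier, counted from the separated molecules, by 5.3 kcal/mol.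

What does the next level give on the same structures? Here the result is a barrier of 46.4 kcal/mol in electronic energy above the separated molecules at M06-2X/def2-TZVP//B3LYP-D3(BJ)/def2-SVP in the gas phase. Against the level of the geometry, in electronic energy in the gas phase, the change from B3LYP-D3(BJ)/def2-SVP to M06-2X/def2-TZVP//B3LYP-D3(BJ)/def2-SVP raises the barrier, counted from the separated molecules, by 3.0 kcal/mol.

And the remaining level? Its single points lead to a barrier of 46.2 kcal/mol in electronic energy above the separated molecules at ωB97M-V/def2-TZVP//B3LYP-D3(BJ)/def2-SVP in the gas phase. Set beside the starting value, in electronic energy in the gas phase, the change from B3LYP-D3(BJ)/def2-SVP to ωB97M-V/def2-TZVP//B3LYP-D3(BJ)/def2-SVP raises the barrier, counted from the separated molecules, by 2.8 kcal/mol.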